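The forecaster could see the structures, the bonds that change, the level, the medium and what was asked, and it could see no number of the calculation. The reaction as drawn is `C[N+:2](=[CH2:4])[CH2-:1].C[C:3]#[C:5]CC#N>>C[N:2]1[CH2:4][C:3](C)=[C:5](CC#N)[CH2:1]1`. As drawn, from left to right, this step is a 1,3-dipolar cycloaddition of an azomethine ylide to an alkyne. Partner A is `[CH2:4]=[N+:2]([CH2-:1])C`, which bears C1, N2 and C4, and partner B is `C[C:3]#[C:5]CC#N`, which bears C3 and C5.

The drawing itself settles several things. Partner A carries a methyl group on N2, with the methylene carbons C1 and C4 on either side of that nitrogen. Partner B carries a methyl group on C3 and, on C5, a methylene that bears the cyano group. Two bonds form, C4-C3 and C1-C5, and they close a ring of five atoms: N2, C4, C3, C5 and C1. The triple bond of partner B becomes a double bond between C3 and C5 in that ring, and the C4-N2 double bond of partner A becomes a single bond.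

From these structures the forecaster argued as follows. The forecaster reasoned that the two carbon ends of partner A were equivalent, so any difference between the forming bonds would have to come from partner B. It reasoned that the methyl group on C3 would be a mild donor and that the cyano group would act on C5 only inductively. The forecaster expected C5 to be slightly the more electrophilic end, and it expected C1-C5 to be somewhat shorter than C4-C3 at the transition state. The forecaster thought that the missing conjugated activating group on partner B would raise the barrier. It reasoned that the reactivity of partner A would hold that barrier in check. The forecaster expected a strongly exergonic step, and it concluded that the transition state should lie early on the path.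

The optimised structure of the saddle point comes next. One of the forming bonds stands there as C4-C3 at 2.53 Å at the transition state. The forecast of 2.32 Å for C4-C3 came out 0.21 Å too short. The second forming bond appears in the calculation as C1-C5 at 2.51 Å. The forecast of 2.22 Å for C1-C5 came out 0.29 Å too short. Set side by side, C4-C3 at the transition state, 2.53 Å, and C1-C5, 2.51 Å, are about the same. The path ends with C4-C3 at 1.51 Å at the product end of the path and C1-C5 at 1.51 Å.

Distances alone give an incomplete account of the forming bonds, and bond orders add to them. By bond order is meant the Wiberg bond order in the IAO basis, by charge the IAO charge, at B3LYP-D3(BJ)/def2-SVP. The optimised structure has a C4-C3 bond order of 0.19 at the transition state and a C1-C5 bond order of 0.19. Among the bonds present from the start, the same structure has a C4-N2 bond order of 1.36, an N2-C1 bond order of 1.35 and a C3-C5 bond order of 2.58. On average the two forming bonds stand at 18% of their change in bond order.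

Now the position of the saddle point on the path. The blind forecast that the transition state would be early holds: this is an early transition state. Along the path the bonds change in one stage. Along the path C1-C5 and C4-C3 change together, with a synchronicity of 1.00 at the transition state.

What of the electrons? Among the frontier orbitals, the gap from the HOMO of partner A to the LUMO of partner B at B3LYP-D3(BJ)/def2-SVP, 4.5 eV, is smaller than the gap from the HOMO of partner B to the LUMO of partner A at B3LYP-D3(BJ)/def2-SVP, 7.5 eV. The charges at the saddle point can be counted partner by partner. Partner A has given up 0.15 e of charge at the transition state, and partner B has taken up 0.15 e of charge at the transition state.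

Now the energies. What follows is free energy (harmonic, 1 atm) at ωB97M-V/def2-TZVP on geometries from B3LYP-D3(BJ)/def2-SVP in the gas phase, with each barrier counted from the complex of the two partners, wherever nothing else is named. The cost of deforming each partner can be read separately. The electronic distortion energy of partner A at B3LYP-D3(BJ)/def2-SVP in the gas phase, 4.1 kcal/mol, is smaller than that of partner B, 7.8 kcal/mol. Beside these stands an electronic interaction energy of -15.8 kcal/mol between the two distorted partners at the transition state at B3LYP-D3(BJ)/def2-SVP in the gas phase. The step as a whole comes out with a -74.8 kcal/mol reaction energy at ωB97M-V/def2-TZVP//B3LYP-D3(BJ)/def2-SVP in the gas phase, in free energy (harmonic, 1 atm), between the minima at the two ends of the path. For the climb itself the calculation has a barrier of 8.0 kcal/mol at ωB97M-V/def2-TZVP//B3LYP-D3(BJ)/def2-SVP in the gas phase, in free energy (harmonic, 1 atm), above the complex of the two partners. The blind forecast of 19.0 kcal/mol for the barrier in free energy (harmonic, 1 atm) above the complex of the two partners at ωB97M-V/def2-TZVP//B3LYP-D3(BJ)/def2-SVP in the gas phase came out 11.0 kcal/mol too high.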